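`[cH:2]1[cH:5][cH:6][n:3][n:8][cH:9]1.CS/[CH:1]=[CH:7]/C`

Look first at what sits on the reacting atoms. One partner is a six-membered ring with two adjacent nitrogens. C6 has N3 as its neighbour, C9 has N8, and N3 and N8 are bonded to each other. On the alkene, C1 carries a methylthio group and C7 carries a methyl group. Here is the step as drawn: `[cH:2]1[cH:5][cH:6][n:3][n:8][cH:9]1.CS/[CH:1]=[CH:7]/C>>CS[C@@H:1]1[C@@H:9]2[CH:2]=[CH:5][C@@H:6]([N:3]=[N:8]2)[C@H:7]1C`. What happens to those atoms? C6-C7 forms, and C9-C1 forms.

The step drawn here, read from left to right, is a Diels-Alder reaction of an azine with an alkene.

Now you ask how high the barrier is, and straight away you need more questions. Which kind of energy do you mean? Which level of theory? Which medium? What follows is electronic energy at ωB97M-V/def2-TZVP on geometries from B3LYP-D3(BJ)/def2-SVP in the gas phase wherever nothing else is named, with each barrier counted from the separated molecules. On that footing, the calculation gives this step a barrier of 29.3 kcal/mol at ωB97M-V/def2-TZVP//B3LYP-D3(BJ)/def2-SVP in the gas phase, in electronic energy, above the separated molecules.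

What happens as you change the kind of energy? With zero-point energy included, the step shows a barrier of 30.7 kcal/mol at ωB97M-V/def2-TZVP//B3LYP-D3(BJ)/def2-SVP in the gas phase, in electronic energy with zero-point energy, above the separated molecules. And the enthalpy? There you find a barrier of 29.9 kcal/mol at ωB97M-V/def2-TZVP//B3LYP-D3(BJ)/def2-SVP in the gas phase, in enthalpy, above the separated molecules. Free energy, treated harmonically, gives a barrier of 43.8 kcal/mol at ωB97M-V/def2-TZVP//B3LYP-D3(BJ)/def2-SVP in the gas phase, in free energy (harmonic, 1 atm), above the separated molecules.

The treatment of low modes after Grimme places the entropy of each vibration between that of a harmonic oscillator and that of a free rotor, the softer the vibration the closer to the rotor, while zero-point energy and enthalpy stay harmonic. With that treatment you get a barrier of 44.2 kcal/mol at ωB97M-V/def2-TZVP//B3LYP-D3(BJ)/def2-SVP in the gas phase, in free energy (low modes after Grimme, 1 atm), above the separated molecules. Under the other standard state, the harmonic free energy gives a barrier of 42.0 kcal/mol at ωB97M-V/def2-TZVP//B3LYP-D3(BJ)/def2-SVP in the gas phase, in free energy (harmonic, 1 M), above the separated molecules. The Grimme treatment there gives a barrier of 42.3 kcal/mol at ωB97M-V/def2-TZVP//B3LYP-D3(BJ)/def2-SVP in the gas phase, in free energy (low modes after Grimme, 1 M), above the separated molecules.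

Now keep the geometries and vary the level. Level after level on the same structures (the saddle point and the minima on both sides, from B3LYP-D3(BJ)/def2-SVP), the barrier in electronic energy above the separated molecules in the gas phase reads 26.0 kcal/mol at B3LYP-D3(BJ)/def2-SVP, 25.7 kcal/mol at B3LYP-D3(BJ)/6-31G(d), 22.2 kcal/mol at PBE0-D3(BJ)/def2-SVP, 25.6 kcal/mol at PBE0-D3(BJ)/def2-TZVP and 29.3 kcal/mol at ωB97M-V/def2-TZVP. Set each against the level of the geometries. First, in electronic energy in the gas phase, the change from B3LYP-D3(BJ)/def2-SVP to B3LYP-D3(BJ)/6-31G(d)//B3LYP-D3(BJ)/def2-SVP moves the barrier, counted from the separated molecules, by 0.3 kcal/mol, which counts as about the same. Next, in electronic energy in the gas phase, the change from B3LYP-D3(BJ)/def2-SVP to PBE0-D3(BJ)/def2-SVP//B3LYP-D3(BJ)/def2-SVP lowers the barrier, counted from the separated molecules, by 3.8 kcal/mol. Then, in electronic energy in the gas phase, the change from B3LYP-D3(BJ)/def2-SVP to PBE0-D3(BJ)/def2-TZVP//B3LYP-D3(BJ)/def2-SVP moves the barrier, counted from the separated molecules, by 0.4 kcal/mol, which counts as about the same.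

What about a surrounding medium? Going from the gas phase to a conductor-like polarizable continuum model of acetonitrile at B3LYP-D3(BJ)/def2-SVP, in electronic energy, raises the barrier, counted from the separated molecules, by 1.5 kcal/mol. Next, going from the gas phase to the SMD (solvation model based on density) continuum model of acetonitrile at B3LYP-D3(BJ)/def2-SVP, in electronic energy, raises the barrier, counted from the separated molecules, by 1.7 kcal/mol. For the other medium, going from the gas phase to a conductor-like polarizable continuum model of toluene at B3LYP-D3(BJ)/def2-SVP, in electronic energy, moves the barrier, counted from the separated molecules, by 0.8 kcal/mol, which counts as about the same. Finally, going from the gas phase to the SMD (solvation model based on density) continuum model of toluene at B3LYP-D3(BJ)/def2-SVP, in electronic energy, raises the barrier, counted from the separated molecules, by 1.5 kcal/mol.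

Where does the step lead?

The path shows a 2.0 kcal/mol reaction energy at B3LYP-D3(BJ)/def2-SVP in the gas phase, in electronic energy, between the minima at the two ends of the path.

It also shows a -4.5 kcal/mol reaction energy at ωB97M-V/def2-TZVP//B3LYP-D3(BJ)/def2-SVP in the gas phase, in electronic energy, between the minima at the two ends of the path.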